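`CO[C@H:8]1[C:2](=O)[CH:9]=[C:5]1[N+](=O)[O-]`

The bonds to be made and broken, C2-C8, C2-C9, C5-C8 and C9-C5, are read from the labelled reaction `CO[C@H:8]1[C:2](=O)[CH:9]=[C:5]1[N+](=O)[O-]>>CO/[CH:8]=[C:5](/[N+](=O)[O-])[CH:9]=[C:2]=O`. The step drawn here, read from left to right, is an electrocyclic ring opening of a cyclobutenone to a vinylketene. The reactant is a neutral molecule built on a four-membered carbon ring that runs from C8 to C2, C9 and C5 and closes back on C8. C2 is the ketone carbon: it bears an oxygen by a double bond and is singly bonded to both C8 and C9. C8 is the one saturated ring carbon, a stereocentre that bears a hydrogen and a methoxy group. C9 bears a hydrogen and is joined by the ring double bond to C5, and C5 bears the nitro group, drawn with a positive nitrogen and a negative oxygen. All four reacting atoms are ring carbons. C2-C8 joins the ketone carbon to the carbon with the methoxy group, and C2-C8 breaks. No pair of atoms that is unbonded in the reactant becomes bonded. The other three bonds stay in place and change their order: C2-C9 rises to a double bond, C5-C8 rises to a double bond, and C9-C5 drops to a single bond. Reactant and product are isomers: no atom enters or leaves, each hydrogen stays on its carbon, and the methoxy and nitro groups stay on C8 and C5. The product `CO/[CH:8]=[C:5](\[CH:9]=[C:2]=O)[N+](=O)[O-]` is an open chain. C2 now bears two double bonds, as the central carbon of the ketene, and C8 is no longer a stereocentre: the new double bond C5-C8 is drawn with the methoxy oxygen trans to the nitro nitrogen. In this class one molecule passes through the saddle point; level, geometries and harmonic frequencies: B3LYP-D3(BJ)/def2-SVP, gas phase; both barriers count from the reactant at its lowest located minimum. Added here is the change in zero-point energy, the energy that a molecule's vibrations keep even at absolute zero. This reaction's barrier: 26.3 kcal/mol in electronic energy, 24.7 kcal/mol with zero-point energy; the correction is -1.6 kcal/mol. 606 reactions counted for the class: a median correction of -1.7 kcal/mol, four in five between -1.9 kcal/mol and -1.5 kcal/mol. Among these reactions a correction of -1.7 kcal/mol brought the electronic barrier to the one with zero-point energy, within a margin of 0.2 kcal/mol, in at least four cases in five. What the median correction gives here, 24.6 kcal/mol, misses the computed 24.7 kcal/mol by 0.1 kcal/mol: inside the margin.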